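I start with what is drawn. One molecule is `CS(=O)(=O)[N:5]=[N+:8]=[N-:2]`. A methanesulfonyl group sits on N5. N8 stands in the middle of the chain, and N2 at the end is bare. The other molecule is `CCCC[C:3]#[CH:4]`. A butyl chain sits on C3, and C4 carries a hydrogen. Each molecule has one substituted end and one bare end. Two ends can meet two ends in two ways, and I write both down.

One way is `CS(=O)(=O)[N:5]=[N+:8]=[N-:2].CCCC[C:3]#[CH:4]>>CCCC[c:3]1[n:2][n:8][n:5](S(C)(=O)=O)[cH:4]1`. Here N5-C4 forms and N2-C3 forms. The carbon with the butyl chain goes to the terminal nitrogen, and the product is `CCCCc1cn(S(C)(=O)=O)nn1`. I call this the substituted carbon at terminal nitrogen path.

The other way is `CS(=O)(=O)[N:5]=[N+:8]=[N-:2].CCCC[C:3]#[CH:4]>>CCCC[c:3]1[n:5](S(C)(=O)=O)[n:8][n:2][cH:4]1`. There N5-C3 forms and N2-C4 forms. The product is `CCCCc1cnnn1S(C)(=O)=O`, where the carbon with the butyl chain is bonded to the nitrogen with the sulfonyl group. I call this the substituted carbon at substituted nitrogen path. Each drawn product has a ring of five atoms. That is the fork, and I am settled on it.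

What would one expect from these structures alone? The blind forecaster reasoned that the sulfonyl group would pull density out of the azide. It reasoned that the occupied pi system of the alkyne would therefore pair mainly with the empty pi system of the azide. The forecaster mistakenly assumed that the empty orbital would have its larger lobe on N5, when in an azide that lobe is on the terminal nitrogen, N2. It thought that the butyl group would push density toward C4, with the larger lobe of the occupied orbital there. From its mistaken premise about the azide, the forecaster judged that N5 with C4 would be the best orbital match. It argued that the other path would put the butyl chain and the sulfonyl group on adjacent atoms, and that these two would get in each other's way already at the transition state. The forecaster reasoned that the two orbital interactions should differ in size to a limited degree. The forecaster expected that the substituted carbon at terminal nitrogen path would have the lower barrier, and that a gap of limited size would separate the two paths.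

What follows is electronic energy at ωB97M-V/def2-TZVP on geometries from B3LYP-D3(BJ)/def2-SVP in the gas phase, with each barrier counted from the separated molecules, wherever nothing else is named. The blind forecast that the substituted carbon at terminal nitrogen path would have the lower barrier does not hold: the barrier in electronic energy above the separated molecules at ωB97M-V/def2-TZVP//B3LYP-D3(BJ)/def2-SVP in the gas phase on the substituted carbon at terminal nitrogen path, 19.8 kcal/mol, is higher than that on the substituted carbon at substituted nitrogen path, 18.1 kcal/mol. On the size of the gap, the blind forecast of 2.5 kcal/mol for the gap by which the substituted carbon at terminal nitrogen path would lie below the other, both barriers taken in electronic energy above the separated molecules at ωB97M-V/def2-TZVP//B3LYP-D3(BJ)/def2-SVP in the gas phase, came out 4.2 kcal/mol too large.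

Where does that leave the two paths? The substituted carbon at substituted nitrogen path is favoured over the substituted carbon at terminal nitrogen path, of the paths computed. In the calculation, the barrier in electronic energy above the separated molecules at ωB97M-V/def2-TZVP//B3LYP-D3(BJ)/def2-SVP in the gas phase of the substituted carbon at terminal nitrogen path lies 1.7 kcal/mol above that of the substituted carbon at substituted nitrogen path. I turn to the far end of each path. There, the reaction energy in electronic energy between the separate, relaxed molecules of the two sides at ωB97M-V/def2-TZVP//B3LYP-D3(BJ)/def2-SVP in the gas phase on the substituted carbon at substituted nitrogen path, -66.6 kcal/mol, and that on the substituted carbon at terminal nitrogen path, -66.4 kcal/mol, are about the same.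

Now I go back to the two transition states. Bond orders are Wiberg bond orders in the IAO basis and charges are IAO charges, at B3LYP-D3(BJ)/def2-SVP. The transition state is early in both paths. I ask what the two saddle points share. The two paths are about the same in the mean share of their change in bond order that the two forming bonds have made and the charge on N2, all at the transition state.

What differs between them? I look first at whether the two new bonds keep pace inside each path. The synchronicity at the transition state of the substituted carbon at terminal nitrogen path, 0.99, is larger than that at the transition state of the substituted carbon at substituted nitrogen path, 0.80. For one of the two I can name the bonds. At the transition state of the substituted carbon at terminal nitrogen path, N2-C3 and N5-C4 are about equally far along.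

Next comes the nitrogen that carries the sulfonyl group. The charge on N5 at the transition state of the substituted carbon at substituted nitrogen path, -0.49 e, is more negative than that at the transition state of the substituted carbon at terminal nitrogen path, -0.46 e. The two alkyne carbons are my next stop. The substituted carbon at substituted nitrogen path has a charge of 0.05 e on C3 at the transition state of the substituted carbon at substituted nitrogen path and a charge of -0.23 e on C4. The substituted carbon at terminal nitrogen path has a charge of -0.03 e on C3 at the transition state of the substituted carbon at terminal nitrogen path and a charge of -0.19 e on C4.

One last comparison of the two barriers remains. The barrier in electronic energy above the separated molecules at B3LYP-D3(BJ)/def2-SVP in the gas phase on the substituted carbon at terminal nitrogen path, 14.0 kcal/mol, is higher than that on the substituted carbon at substituted nitrogen path, 10.4 kcal/mol.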